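What sits on the reacting atoms of `COC/[C:7](=[N:2]\C)[C:5](C)=[N+:8]=[N-:3]>>COC[c:7]1[n:2](C)[n:3][n:8][c:5]1C`? N2, the imine nitrogen, carries a methyl group. C7, the imine carbon, carries a methoxymethyl group. C5, the carbon next to it, carries a methyl group and the diazo group, which ends in N3.

As drawn, from left to right, this step is a ring closure of an alpha-diazoimine to a 1,2,3-triazole.

What is each molecule? The reactant `C/[N:2]=[C:7](\COC)[C:5](C)=[N+:8]=[N-:3]` is an open chain with an imine double bond between N2 and C7, joined through C7-C5 to the diazo unit of C5, N8 and N3. Its formal charges are plus on N8 and minus on N3. The product `COCc1c(C)nnn1C` is a single five-membered ring of two carbons and three nitrogens, drawn with no formal charges.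

Which bonds are new, and which are gone? N2-N3 forms: the nitrogen that carries the methyl group joins the end nitrogen of the diazo unit, and this new bond closes the ring. It is the one new bond as drawn, and no link between two atoms is gone.

What happens to the drawn double bonds? N2-C7 drops to a single bond, and C7-C5 rises to a double bond. The carbon-nitrogen double bond of the diazo unit is drawn as a single bond in the ring.

In this class one molecule becomes another; a single level serves throughout, B3LYP-D3(BJ)/def2-SVP in the gas phase, for geometries and harmonic frequencies too; both reaction energies are taken between the reactant and the product, each at its lowest located minimum, the reactant side's energy being taken off the product side's.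

This step has an electronic reaction energy of -28.2 kcal/mol; with zero-point energy it stands at -26.2 kcal/mol: a correction of +2.0 kcal/mol.

The correction is a change in zero-point energy, the energy that every vibration keeps even at absolute zero: as many molecules leave as entered, and what changes is how stiff the vibrations are.

Across all classes, over 14,077 computed steps in which one molecule becomes another (none larger than 26 non-hydrogen atoms), the median correction is 0.0 kcal/mol, four in five from -0.9 kcal/mol to +1.8 kcal/mol; for a step whose class is not counted, that gives: the electronic reaction energy as it stands, margin 1.8 kcal/mol.

Within the class, over 92 counted steps, the correction has its median at +2.1 kcal/mol; +1.8 kcal/mol to +2.5 kcal/mol holds four of five; this step's own correction lies inside that range.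

To estimate the reaction energy with zero-point energy of a further step of this class, add 2.1 kcal/mol to its electronic reaction energy and allow 0.4 kcal/mol, as far as that range reaches from the median; neither margin says how accurate a reaction energy is at this level: each measures the spread of the correction.

Worked on this step, the rule by the count of molecules keeps -28.2 kcal/mol; computed: -26.2 kcal/mol; 2.0 kcal/mol apart, outside the count's margin of 1.8 kcal/mol.

With the class's median instead, -28.2 kcal/mol plus 2.1 kcal/mol makes -26.1 kcal/mol, 0.1 kcal/mol away from the computed -26.2 kcal/mol, inside the class's margin of 0.4 kcal/mol; the nearer estimate is the class's.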